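My step, as drawn: `[Au+:4]<-1(<-[C:7](#[C:3]1c1c(c(=[O:2])n(cc1)CC(N[C@@H](C(C)C)C(C(F)(F)F)=O)=O)[NH2:6])C)<-[P:1](C)(C)C>>[Au:4]([C:3]1c2ccn(CC(N[C@H](C(=O)C(F)(F)F)C(C)C)=O)c(c2[NH2+:6][C:7]=1C)=[O:2])<-[P:1](C)(C)C`. As drawn, C7-N6 forms while Au4-C7 breaks. The step is the closure of a five-membered ring by a neighbouring heteroatom on a gold-bound alkyne. What sits on the metal? The ligands on Au4 at the start include trimethylphosphine. Arrows in the drawing mark atoms through which ligands lend electrons to the metal, and neighbouring carbons with arrows are held side-on as one unit. The alkyne C3-C7 is the other ligand on Au4. C3 carries the pyridone ring, and C7 carries a methyl group. N6 is an amino group on that ring, and H6 is bonded to it. The ring carbon holding N6 is bonded to the carbonyl carbon holding O2. The ring nitrogen carries an amide side chain that holds a trifluoromethyl ketone. Behind the energies and structures stands OrbMol v2, a neural network potential. The complex carries a single positive charge overall, with no counterion.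

The forecaster was given the structures, the type of step, the method and a remark on the start, but no number. The forecaster took the cationic gold to hold the alkyne side-on, with the strong phosphine donor making it a moderate electrophile rather than a fierce one. It saw the methyl group helping C7 carry positive charge, and judged attack there reasonable while gold slipped toward C3. It judged N6 a poor nucleophile, its lone pair shared with the pyridone ring, and reasoned that the nitrogen had to twist out of conjugation to reach C7. The forecaster reasoned that the endo closure forced a bent approach and strong bending of the alkyne, which argued for a moderate barrier. Charge did not have to separate, the forecaster reasoned, as it simply moved from gold to N6, and O2 could hydrogen-bond to H6 at the saddle and in the product. It weighed the new gold vinyl sigma bond and the new bond at nitrogen against lost nitrogen conjugation, ring strain and an unaromatised ammonium, and expected mild exothermicity. The saddle was pictured as fairly central, with gold already almost sigma-bound to C3 and the bond from gold to C7 well stretched.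

Now the calculation. I begin with the ring closure. C7-N6 passes from 2.34 Å in the transition structure to 1.51 Å after the step. The guess of 2.00 Å for C7-N6 in the transition structure came out 0.34 Å too short. I turn to the metal. Au4-C7 measures 2.75 Å at the saddle, against 2.30 Å before the step and 3.07 Å after the step. The guess for Au4-C7 in the transition state, 2.80 Å, turned out 0.05 Å too long. Au4-C3 is 2.33 Å before the step, 2.11 Å in the transition structure and 2.07 Å after the step. The angle Au4-C3-C7 is 73° before the step, 106° at the transition state and 128° after the step. At the transition state the angle P1-Au4-C3 is 176°, after the step 179°. I check the alkyne. C3-C7 measures 1.26 Å in the transition state, against 1.23 Å before the step and 1.34 Å after the step. I look at the amino group too. The distance H6···O2 passes from 2.2 Å before the step to 2.5 Å in the transition state and to 2.9 Å after the step.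

Energies now. OrbMol v2 was fitted to ωB97M-V/def2-TZVPD; a small network trained at this level on like steps corrected its electronic energies. Zero-point energy is left out of the electronic energies. Counting starts at the starting minimum, in gas-phase electronic energy, except where stated. I land on a saddle point 13.4 kcal/mol above the start in electronic energy. The path started from a single initial conformer. For the barrier in electronic energy the guess came to 17.0 kcal/mol, 3.6 kcal/mol too high. Counted from the start, the final form is 10.5 kcal/mol lower in electronic energy. The guess of -9.0 kcal/mol for end minus start in electronic energy turned out 1.5 kcal/mol too high. I also get a barrier of 14.2 kcal/mol in free energy (298 K, one atmosphere, Grimme's treatment of low modes). The correction enters the electronic energy only, and the thermal terms are the potential's own. The free energy of the step at 298 K comes to -5.9 kcal/mol. Just this step of the cycle was computed.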